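Student: In `N#C[C:4]1=[C:7](C#N)[C@H:2]2[CH2:8][CH2:1][C@@H:10]1[CH:6]=[C:3]2c1ccccc1>>N#C[c:4]1[c:7](C#N)[cH:2][c:3](-c2ccccc2)[cH:6][cH:10]1.[CH2:8]=[CH2:1]`, which bonds have to be made and which broken, and what does the calculation say about the barrier of this step?

Tutor: Two bonds have to break, C2-C8 and C10-C1, and the bonds to be made all lie between atoms that are already joined, where the bond order changes. As drawn, from left to right, this step is a retro-Diels-Alder loss of an alkene from a bicyclooctadiene to an arene. Let us read the reactant, `N#C[C:7]1=[C:4](C#N)[C@H:10]2[CH:6]=[C:3](c3ccccc3)[C@@H:2]1[CH2:8][CH2:1]2`, from its labels. Its carbon skeleton has two bridgehead atoms, C2 and C10, linked by three bridges of two carbons each, and any two bridges with C2 and C10 make a six-membered ring. One bridge is the saturated pair C8 and C1, two methylene groups, with C8 on C2 and C1 on C10. The second is C7 and C4, joined by a drawn double bond, with C7 on C2 and C4 on C10, and each of these two atoms carries a cyano group. The third is C3 and C6, also joined by a drawn double bond, with C3 on C2 and C6 on C10; C3 bears the phenyl group and C6 bears a hydrogen. C2 and C10 each bear one hydrogen. When C2-C8 and C10-C1 break, the pair C8 and C1 leaves as ethene, `[CH2:8]=[CH2:1]`, and C1-C8 rises to a double bond. In the six atoms that remain, C2-C7, C2-C3, C4-C10 and C10-C6 gain double-bond character, while C7-C4 and C6-C3, drawn double in the reactant, become bonds of the new ring. What is new in `N#C[c:4]1[cH:10][cH:6][c:3](-c2ccccc2)[cH:2][c:7]1C#N` is the benzene ring, with cyano groups on neighbouring C4 and C7 and the phenyl group on C3.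

The geometries come from B3LYP-D3(BJ)/def2-SVP; the barriers, electronic energies in the gas phase, count from the reactant at its lowest located minimum. This step's barrier is 33.5 kcal/mol at M06-2X/def2-TZVP and 36.6 kcal/mol at ωB97M-V/def2-TZVP: it moves by +3.1 kcal/mol. Among the 112 steps of its class computed alike the median move is +3.2 kcal/mol; between +2.9 kcal/mol and +3.5 kcal/mol lie eight of ten: this step lies inside that span. A next step of this class computed alike: its barrier at M06-2X/def2-TZVP plus the class's median, give or take 0.3 kcal/mol, is what to expect at ωB97M-V/def2-TZVP: it held in eight of ten or more of these steps. For this step too the sum came within the allowance: 36.7 kcal/mol, 0.1 kcal/mol from its barrier at ωB97M-V/def2-TZVP; without the median added the miss is 3.1 kcal/mol; this step is one of the 112 steps counted.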